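Let us put the step on the board: `C[S@@:5]([CH2:4][C:9](c1ccccc1Cl)=[CH2:7])=[O:8]>>C[S:5][O:8][CH2:7][C:9](c1ccccc1Cl)=[CH2:4]`. The forecaster thought that everything should happen in one concerted move through a ring of five atoms. As drawn, from left to right, this step is a [2,3]-sigmatropic rearrangement of an allylic sulfoxide or selenoxide (the Mislow-Evans type).

Let us read what is drawn. S5 carries a methyl group and the oxygen O8, and it is bonded to the methylene carbon C4. C4 is joined to C9, which bears the ortho-chlorophenyl ring, and C9 is doubly bonded to the terminal carbon C7. On the right, O8 sits between S5 and C7, and the double bond runs from C9 to C4. So C7-O8 forms and C4-S5 breaks, while C9-C4 rises to a double bond, C7-C9 drops to a single bond and S5-O8 drops to a single bond.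

What would someone with only these drawings make of the height of the climb? The forecaster reasoned that electrons should move in a closed loop and that no charged intermediate would be needed. It concluded that the barrier should be moderate rather than large. The aryl ring on C9 was thought to lower the cost of loosening C4-S5 by a small amount. The forecaster judged that the ortho chlorine would be too remote to change the barrier much.

And the lengths, and the place of the saddle point on the path? The forecaster reasoned that a sulfur-carbon bond is long and weak and that an oxygen-carbon bond is short and strong. It expected the sulfenate product to be somewhat less stable than the sulfoxide. From these points it inferred that C7-O8 should be fairly well developed at the transition state and that C4-S5 should be quite stretched. It concluded that the transition state should sit near the middle of the path. It guessed a length for each of the two bonds and a value for the barrier.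

Now we turn to the calculation. What follows is electronic energy at ωB97M-V/def2-TZVP on geometries from B3LYP-D3(BJ)/def2-SVP in the gas phase wherever nothing else is named, with each barrier counted from the reactant at its lowest located minimum. For the step as a whole we have a 0.9 kcal/mol reaction energy in electronic energy between the separate, relaxed molecules of the two sides at ωB97M-V/def2-TZVP//B3LYP-D3(BJ)/def2-SVP in the gas phase. The climb comes out as a barrier in electronic energy above the reactant at its lowest located minimum at ωB97M-V/def2-TZVP//B3LYP-D3(BJ)/def2-SVP in the gas phase that comes to 25.8 kcal/mol. The blind forecast of 22.0 kcal/mol for the barrier in electronic energy above the reactant at its lowest located minimum at ωB97M-V/def2-TZVP//B3LYP-D3(BJ)/def2-SVP in the gas phase was 3.8 kcal/mol too low.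

Now the saddle point itself, where the optimised structure has a single imaginary frequency of 285i cm-1. C7-O8 makes up 72% of the stretching of the two forming and breaking bonds in the imaginary mode, and C4-S5 makes up 28% of the stretching of the two forming and breaking bonds in the imaginary mode.

Take the new bond. It ends up as C7-O8 at 1.44 Å at the product end of the path, and the saddle point has C7-O8 at 2.04 Å at the transition state. The forecast of 2.05 Å for C7-O8 was 0.01 Å too long, which counts as a hit. On the breaking side we start from C4-S5 at 1.90 Å at the reactant end of the path and reach C4-S5 at 2.48 Å at the transition state. The forecast of 2.30 Å for C4-S5 was 0.18 Å too short.

To say how far the bonds have come, we need a scale. The bond orders are of Wiberg's kind, in the IAO basis and the charges are IAO charges, at B3LYP-D3(BJ)/def2-SVP. At the saddle point we read a bond order of 0.38 for C7-O8 at the transition state beside a bond order of 0.36 for C4-S5. Around the ring we also see a bond order of 1.43 for C9-C4, a bond order of 1.42 for C7-C9 and a bond order of 1.15 for S5-O8.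

Let us write the charges on the ring beside their starting values. The sulfur atom starts with 1.02 e on S5 at the reactant end of the path and stands at 0.66 e on S5 at the transition state. The oxygen shows -0.87 e on O8 at the reactant end of the path and then -0.69 e on O8 at the transition state. At the methylene carbon that leaves sulfur we write -0.38 e on C4 at the reactant end of the path and -0.27 e on C4 at the transition state. At the methylene carbon that meets oxygen we write -0.27 e on C7 at the reactant end of the path and -0.16 e on C7 at the transition state.

How far have the two bonds come on their way? C7-O8 has covered 40% of the way to its product bond order, and C4-S5 has covered 55% of the way to its product bond order. The two forming and breaking bonds have made 47% of their change in bond order on average, with a synchronicity of 0.84 at the transition state. The blind forecast that the transition state would be central holds: the transition state is central.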